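Student: Which bonds change in this step, and what can it tell me about a further step of its kind?

Tutor: Start with the groups around the reacting atoms in the drawing: `C/[CH:5]=[CH:3]/[CH2:1][SiH3:7]>>C[C@H:5]([CH:3]=[CH2:1])[SiH3:7]`. As drawn, from left to right, this step is a 1,3-silyl shift of an allylsilane.

The reactant is an open chain of four carbons with a silyl group at its allylic end. C1 is a methylene carbon that carries Si7, and a single bond joins it to C3. C3 bears one hydrogen and is joined to C5 by a double bond, drawn trans. C5 bears one hydrogen and a methyl group. The product is an open chain as well, with Si7 on C5. There C5 carries a hydrogen, a methyl group, Si7 and a vinyl group, and it is drawn as a stereocentre. C1 is the terminal methylene of that vinyl group. The bond Si7-C5 forms and Si7-C1 breaks. C1-C3 rises to a double bond, and C3-C5 drops to a single bond.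

Each reaction energy is taken between the reactant and the product, each at its lowest located minimum; the two levels differ in how the energy is computed, not in the structures: the geometries are those of B3LYP-D3(BJ)/def2-SVP; the energies are electronic, in the gas phase. The reaction energy of this step is 5.0 kcal/mol at B3LYP/def2-SVP, 3.5 kcal/mol at B3LYP-D3(BJ)/def2-SVP, a shift of -1.5 kcal/mol. In this class, with 227 steps counted, the shift has a median of -2.0 kcal/mol, eight of ten from -2.8 kcal/mol to -0.7 kcal/mol; this step, one of those counted, lies inside that span. On a further step of the class, the reaction energy at B3LYP-D3(BJ)/def2-SVP is estimated as the one at B3LYP/def2-SVP less 2.0 kcal/mol, with a margin of 1.3 kcal/mol, that span's farthest reach from its median; the margin is on the shift between the two levels alone, not on how accurate either level is. On this step: 5.0 kcal/mol less 2.0 kcal/mol gives 3.0 kcal/mol; the value computed at B3LYP-D3(BJ)/def2-SVP is 3.5 kcal/mol, 0.5 kcal/mol away, inside the margin.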